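Notes to self on this one. Start at the reactant end of the path, before any bond has started to change: two separate molecules, the ring compound `O=c1cccco1` and the alkene `C=C(OC(C)=O)C(=O)OC`. The step as drawn, with labels on the reacting atoms, is `O=c1o[cH:1][cH:6][cH:9][cH:8]1.COC(=O)[C:5](OC(C)=O)=[CH2:7]>>COC(=O)[C@@:5]1(OC(C)=O)[C@@H:1]2OC(=O)[C@@H:8]([CH:9]=[CH:6]2)[CH2:7]1`. The step drawn here, read from left to right, is a Diels-Alder reaction of a 2-pyrone with an alkene.

Walk round the pyrone. Its ring holds six atoms, five carbons and one oxygen, and one of the carbons is a carbonyl carbon. Going round from the ring oxygen, the atoms run C1, C6, C9, C8, then the carbonyl carbon, which closes back onto the ring oxygen. Each of the four labelled carbons carries one hydrogen and no other group. Written with localised double bonds, C1 is double-bonded to C6, C9 is double-bonded to C8, and C6 and C9 are joined by a single bond. The two ends of that four-carbon stretch are C1 and C8. C1 sits directly on the ring oxygen, and C8 sits directly on the carbonyl carbon.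

Now the alkene. C7 is the methylene end, with two hydrogens and no other group. C5 has no hydrogen: it carries the methyl ester group through the ester's carbonyl carbon and the acetoxy group through an oxygen. Both substituents of the alkene therefore stand on the same carbon, C5.

Two bonds form: C8-C7 joins the methylene end to the pyrone carbon beside the carbonyl, and C1-C5 joins the substituted alkene carbon to the pyrone carbon on the ring oxygen. No bond breaks outright. C9-C6 rises to a double bond. C8-C9 drops to a single bond, C6-C1 drops to a single bond, and C7-C5 drops to a single bond.

The product is one bicyclic molecule with C1 and C8 as bridgeheads. Three bridges link them: the ring oxygen with the carbonyl carbon, so the lactone stays in place; C6 and C9, now joined by the one remaining carbon-carbon double bond; and C5 and C7. The new carbocycle runs C1, C5, C7, C8, C9, C6 and back to C1. C5 keeps both its groups and now has no hydrogen between four other substituents, and C7 is a methylene between C5 and C8.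

Counted from the complex of the two partners, the energies are electronic, at B3LYP-D3(BJ)/def2-SVP in the gas phase; how far a bond has come is measured by the share made of its change in Wiberg bond order from end to end of the path. 21.7 kcal/mol up to the saddle point, -17.7 kcal/mol from end to end of the path. At the saddle point C8-C7 measures 2.10 Å (bond order 0.45) and C1-C5 measures 2.27 Å (bond order 0.32). The 32 steps of its class, computed alike, have a median of 40% for how far the two forming bonds have come at the saddle point, and eight of ten lie between 37% and 42%; here it is 40% on the mean: this step lies inside that span. Halved at the median of their reaction energies, -13.6 kcal/mol, these steps show a median of 40% at the saddle points of the more downhill half and of 42% in the other half: in this class the bonds have come less far at the saddle points of the more downhill steps; this step is of the more downhill half. Taken class by class, 116 classes computed alike: the classes' saddle points lie at a median of 27% in the third with the most downhill median reaction energies (-107.7 kcal/mol to -31.9 kcal/mol), 40% in the middle third, 51% in the third at the uphill end (-6.0 kcal/mol to +37.8 kcal/mol); this step's class, at -13.6 kcal/mol, belongs to the middle third; for related steps textbooks know this direction, the more downhill the earlier the saddle point, as the Hammond postulate. Within 3 points of the median of this step's class: there lie eight of ten or more of its steps, and so much a next step of the class has to allow for; less far the more downhill that next step is. With the geometries unchanged, a better level, ωB97M-V/def2-TZVP, gives this step a reaction energy of -25.0 kcal/mol. At ωB97M-V/def2-TZVP the median reaction energy for this step's class would be about -21 kcal/mol in place of -13.6 kcal/mol.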